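`CC(=O)[CH:2]=[N+:7]=[N-:3].COC[CH:5]=[CH2:6]`

Two bonds have to be made here, C2-C5 and N3-C6, and none has to be broken outright. That much can be read from the drawing alone, so let me set the drawing down before asking anything of it. The whole change is `CC(=O)[CH:2]=[N+:7]=[N-:3].COC[CH:5]=[CH2:6]>>COC[C@H:5]1[C@H:2](C(C)=O)[N:7]=[N:3][CH2:6]1`.

The one reactant, `CC(=O)[CH:2]=[N+:7]=[N-:3]`, carries an acetyl group on C2, and C2 is joined through N7 to the end nitrogen N3. The other reactant, `COC[CH:5]=[CH2:6]`, has a double bond between C5 and C6, with a methoxymethyl group on C5 and a plain methylene end at C6. In the product, `COC[C@H:5]1[C@H:2](C(C)=O)[N:7]=[N:3][CH2:6]1`, C2 is joined to C5 and N3 to C6, so a ring closes. Its members are C2, C5, C6, N3 and N7, which makes a ring of five atoms. C5-C6 drops to a single bond in the drawing. C2-N7 drops to a single bond as well, and the double bond of the product stands between N7 and N3.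

What has to be known beyond the drawing? Where along the path does the energy reach its top, and how high is that top? Do the two new bonds change together or one after the other? And what is still left to do when the stretch of bond change comes to its end?

None of these can be asked without conventions, and I want them fixed once. For the energies, barriers are counted from the complex of the two partners; unless something else is named they are given in electronic energy, in the gas phase, at B3LYP-D3(BJ)/def2-SVP. For the bonds, the bond orders are of Wiberg's kind, in the IAO basis.

Now to the path, from the reactant end. The thing to look at on the way up is the pair of gaps, from C2 to C5 and from N3 to C6, each with its bond order beside it. In the calculation, 24% into the stretch of the path in which the bonds change, the electronic energy at B3LYP-D3(BJ)/def2-SVP in the gas phase stands at 15.7 kcal/mol above the complex of the two partners; C2-C5 is 2.43 Å long (bond order 0.15), N3-C6 is 2.35 Å long (0.16).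

Where is the top? According to the computed path, the transition state comes at 43% of the stretch of the path in which the bonds change. The height of it comes out as a 19.8 kcal/mol barrier in electronic energy above the complex of the two partners at B3LYP-D3(BJ)/def2-SVP in the gas phase. A sceptic asks at once what a second method makes of the same geometry, and the reply is a 22.8 kcal/mol barrier in electronic energy above the complex of the two partners at ωB97M-V/def2-TZVP//B3LYP-D3(BJ)/def2-SVP in the gas phase.

Next comes the question of sequence, which two lengths at a single point leave open. Followed over the whole stretch, along the path N3-C6 and C2-C5 change together.

What remains is the product end, where the same two distances and the energy are again the things to read. There, 97% into the stretch of the path in which the bonds change, the electronic energy at B3LYP-D3(BJ)/def2-SVP in the gas phase stands at 13.1 kcal/mol below the complex of the two partners; C2-C5 is 1.63 Å long (bond order 0.92), N3-C6 is 1.62 Å long (0.92).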